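The question is this: how high is the barrier on each of the two paths by which `C1CC1[C:9]#[N+:3][O-:7]` can add across `COC[C:2]#[CH:5]` to give a five-membered ring, and which path does the calculation favour?

Start with the groups on the reacting atoms. In the nitrile oxide, C9 carries the cyclopropyl group and is triply bonded to N3, which has a formal positive charge. N3 in turn is bonded to O7, which has a formal negative charge and carries no further group. In the alkyne, C5 is the terminal carbon and bears a hydrogen, while C2 bears the methoxymethyl group.

The two ends of the one molecule can meet the two ends of the other in two ways. The substituted carbon at carbon path is drawn as `C1CC1[C:9]#[N+:3][O-:7].COC[C:2]#[CH:5]>>COC[c:2]1[c:9](C2CC2)[n:3][o:7][cH:5]1`: C9-C2 and O7-C5 form, and the product is `COCc1conc1C1CC1`. In this ring the carbons holding the cyclopropyl and methoxymethyl groups are directly bonded. The substituted carbon at oxygen path is drawn as `C1CC1[C:9]#[N+:3][O-:7].COC[C:2]#[CH:5]>>COC[c:2]1[o:7][n:3][c:9](C2CC2)[cH:5]1`: C9-C5 and O7-C2 form, and the product is `COC[c:2]1[cH:5][c:9](C2CC2)[n:3][o:7]1`. In this ring the methoxymethyl group stands on the carbon bonded to O7, and the carbon bearing hydrogen lies between the two substituted carbons. On each path the reacting atoms form a ring of five atoms at the transition state.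

The forecaster reasoned that C9 would pair with the alkyne carbon of larger orbital coefficient and that this would be the bare C5. The forecaster argued that joining C9 to C2 would bring two substituted carbons together and would raise the barrier. The forecaster thought that O7 could approach C2 with no group of its own in the way. The methoxymethyl group was thought to be too weakly withdrawing to overturn this preference. The forecaster expected that the substituted carbon at oxygen path would have the lower barrier. The forecaster reasoned that the penalty on the other path would fix the gap between the two barriers, and it guessed a figure for that gap.

What follows is electronic energy at ωB97M-V/def2-TZVP on geometries from B3LYP-D3(BJ)/def2-SVP in the gas phase wherever nothing else is named, with each barrier counted from the separated molecules. The blind forecast that the substituted carbon at oxygen path would have the lower barrier holds: the barrier in electronic energy above the separated molecules at ωB97M-V/def2-TZVP//B3LYP-D3(BJ)/def2-SVP in the gas phase on the substituted carbon at carbon path, 13.7 kcal/mol, is higher than that on the substituted carbon at oxygen path, 12.1 kcal/mol. The blind forecast of 3.0 kcal/mol for the gap by which the substituted carbon at oxygen path would lie below the other, both barriers taken in electronic energy above the separated molecules at ωB97M-V/def2-TZVP//B3LYP-D3(BJ)/def2-SVP in the gas phase, came out 1.4 kcal/mol too large, which counts as a hit.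

Each path can now be followed to its saddle point. In the optimised structure of the carbon-at-carbon orientation the forming bonds measure 2.25 Å for C9-C2 and 2.30 Å for O7-C5 at the transition state of the substituted carbon at carbon path. The carbon-at-oxygen orientation has 2.20 Å for C9-C5 and 2.38 Å for O7-C2 at the transition state of the substituted carbon at oxygen path. How far have these bonds come? Charges are IAO charges and bond orders are Wiberg bond orders in the IAO basis, at B3LYP-D3(BJ)/def2-SVP. At the transition state of the substituted carbon at carbon path, C9-C2 and O7-C5 are about equally far along. The transition state is early in both paths.

As to the gap between the paths, the barrier in electronic energy above the separated molecules at ωB97M-V/def2-TZVP//B3LYP-D3(BJ)/def2-SVP in the gas phase of the substituted carbon at carbon path lies 1.6 kcal/mol above that of the substituted carbon at oxygen path. The substituted carbon at oxygen path is favoured over the substituted carbon at carbon path, of the paths computed.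

Where do the two transition states differ? Begin with the carbon of the dipole: the charge on C9 at the transition state of the substituted carbon at oxygen path, 0.03 e, and that at the transition state of the substituted carbon at carbon path, 0.02 e, are about the same. At its other end, the charge on O7 at the transition state of the substituted carbon at oxygen path, -0.34 e, is more negative than that at the transition state of the substituted carbon at carbon path, -0.31 e. The two carbons of the former alkyne come next. The substituted carbon at oxygen path has a charge of -0.26 e on C5 at the transition state of the substituted carbon at oxygen path and a charge of -0.01 e on C2. The substituted carbon at carbon path has a charge of -0.09 e on C2 at the transition state of the substituted carbon at carbon path and a charge of -0.18 e on C5.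

Turning to the two products, the reaction energy in electronic energy between the separate, relaxed molecules of the two sides at ωB97M-V/def2-TZVP//B3LYP-D3(BJ)/def2-SVP in the gas phase on the substituted carbon at oxygen path, -86.1 kcal/mol, and that on the substituted carbon at carbon path, -85.3 kcal/mol, are about the same. Last comes the level of the geometries, where the barrier in electronic energy above the separated molecules at B3LYP-D3(BJ)/def2-SVP in the gas phase on the substituted carbon at carbon path, 9.5 kcal/mol, is higher than that on the substituted carbon at oxygen path, 8.1 kcal/mol.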